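Start with what is drawn. The azide `Fc1c(F)c(F)c([N:2]=[N+:9]=[N-:4])c(F)c1F` carries a pentafluorophenyl ring on N2, N9 is the central nitrogen, and N4 is the terminal nitrogen with no group on it. The alkene `C[Se][CH:6]=[CH2:1]` has a methylselanyl group on C6, and C1 is the unsubstituted methylene end. The two ends of the azide differ and the two ends of the alkene differ, so two orientations are possible.

One orientation, with its atoms labelled: `Fc1c(F)c(F)c([N:2]=[N+:9]=[N-:4])c(F)c1F.C[Se][CH:6]=[CH2:1]>>C[Se][C@H:6]1[N:4]=[N:9][N:2](c2c(F)c(F)c(F)c(F)c2F)[CH2:1]1`. Here N2-C1 and N4-C6 are the new bonds. C6, with its selenium, sits on N4, the nitrogen away from the aryl ring. The other orientation: `Fc1c(F)c(F)c([N:2]=[N+:9]=[N-:4])c(F)c1F.C[Se][CH:6]=[CH2:1]>>C[Se][C@@H:6]1[N:2](c2c(F)c(F)c(F)c(F)c2F)[N:9]=[N:4][CH2:1]1`. Now N2-C6 and N4-C1 are the new bonds, and C6 sits directly on N2, the nitrogen bearing the aryl ring. Both drawn products hold a five-membered ring of three nitrogens and two carbons. In both, C1-C6 drops to a single bond and N2-N9 drops to a single bond.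

Which end of the azide should go to which end of the alkene? The forecaster reasoned that the selenium lone pair would make the alkene electron-rich and put the largest coefficient of its highest occupied orbital on C1. The forecaster argued that the pentafluorophenyl ring would lower the empty orbitals of the azide, and that the largest lobe of the accepting orbital would lie on N4. The forecaster inferred that C1 would pair with N4 and C6 with N2. The forecaster pictured partial positive charge on C6 being spread onto selenium in that orientation. The forecaster expected that the substituted carbon at substituted nitrogen path would have the lower barrier, and it guessed a size for the gap between the two.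

What follows is electronic energy at ωB97M-V/def2-TZVP on geometries from B3LYP-D3(BJ)/def2-SVP in the gas phase, with each barrier counted from the separated molecules, wherever nothing else is named. The blind forecast that the substituted carbon at substituted nitrogen path would have the lower barrier holds: the barrier in electronic energy above the separated molecules at ωB97M-V/def2-TZVP//B3LYP-D3(BJ)/def2-SVP in the gas phase on the substituted carbon at substituted nitrogen path, 16.3 kcal/mol, is lower than that on the substituted carbon at terminal nitrogen path, 19.2 kcal/mol. On the size of the gap, the blind forecast of 3.5 kcal/mol for the gap by which the substituted carbon at substituted nitrogen path would lie below the other, both barriers taken in electronic energy above the separated molecules at ωB97M-V/def2-TZVP//B3LYP-D3(BJ)/def2-SVP in the gas phase, came out 0.6 kcal/mol too large, which counts as a hit.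

Now the saddle points, one path at a time. At both of them the reacting atoms form a ring of five atoms. By bond order is meant the Wiberg bond order in the IAO basis, at B3LYP-D3(BJ)/def2-SVP.

The optimised structure with C1 heading for N2 shows lengths of 2.11 Å for N2-C1 and 2.15 Å for N4-C6 at the transition state of the substituted carbon at terminal nitrogen path. As for how far these two bonds have come, N2-C1 stands at 35% of its change in bond order, and N4-C6 stands at 36% of its change in bond order.

Swap the ends of the alkene and the saddle point has lengths of 2.27 Å for N2-C6 and 2.06 Å for N4-C1 at the transition state of the substituted carbon at substituted nitrogen path. For this pair of bonds, N2-C6 stands at 26% of its change in bond order, and N4-C1 stands at 42% of its change in bond order. N4-C1 is further along than N2-C6 at the transition state of the substituted carbon at substituted nitrogen path. As for where the saddle points sit along their paths, the transition state is early in both paths.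

Back to the barriers of the two paths. In the calculation, the barrier in electronic energy above the separated molecules at ωB97M-V/def2-TZVP//B3LYP-D3(BJ)/def2-SVP in the gas phase of the substituted carbon at terminal nitrogen path lies 2.9 kcal/mol above that of the substituted carbon at substituted nitrogen path. The substituted carbon at substituted nitrogen path is favoured over the substituted carbon at terminal nitrogen path, of the paths computed.

Now the two ring products. The reaction energy in electronic energy between the separate, relaxed molecules of the two sides at ωB97M-V/def2-TZVP//B3LYP-D3(BJ)/def2-SVP in the gas phase on the substituted carbon at terminal nitrogen path, -30.6 kcal/mol, is higher than that on the substituted carbon at substituted nitrogen path, -32.8 kcal/mol.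

Last comes the pair of barriers at the geometry's own level, where the barrier in electronic energy above the separated molecules at B3LYP-D3(BJ)/def2-SVP in the gas phase on the substituted carbon at substituted nitrogen path, 8.6 kcal/mol, is lower than that on the substituted carbon at terminal nitrogen path, 13.1 kcal/mol.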